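A cyano group on one end of the chain and a methyl group on its central nitrogen are the substituents drawn at the reacting atoms in `C/[N+:3]([CH2-:9])=[CH:4]\C#N.[CH2:1]=[CH2:6]>>C[N:3]1[CH2:9][CH2:6][CH2:1][C@@H:4]1C#N`. The step drawn here, read from left to right, is a 1,3-dipolar cycloaddition of an azomethine ylide to an alkene.

What is each molecule? The ylide, `C/[N+:3]([CH2-:9])=[CH:4]\C#N`, is a chain of three atoms: C4, N3 and C9. N3 carries the formal positive charge and the methyl group. C9 is a methylene end with the formal negative charge. C4 is drawn with a double bond to N3 and bears one hydrogen and the cyano group. The alkene, `[CH2:1]=[CH2:6]`, is ethene: C1 and C6 are two methylene carbons joined by a double bond, and neither bears a substituent.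

Which bonds change, and between which atoms? Two bonds form, each between an end of the chain and a carbon of the alkene. C4-C1 is one new bond and C9-C6 is the other. C1-C6 drops to a single bond.

How do the two ends of the chain differ as drawn? C4 is the end with a substituent, and C9 bears hydrogens alone. The new bond C4-C1 therefore grows from the carbon with the cyano group, and C9-C6 from the methylene end. The two carbons of ethene are equivalent as drawn. The cyano group and the methyl group stand unchanged on both sides of the arrow.

What is new in the product? `C[N:3]1[CH2:9][CH2:6][CH2:1][C@@H:4]1C#N` holds a five-membered ring of one nitrogen and four carbons. N3 is a neutral ring nitrogen with three single bonds, one of them to the methyl group. C9, C6 and C1 are methylene groups of the ring, and C4 is the stereocentre, bearing its hydrogen and the cyano group.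

Counted from the complex of the two partners: electronic energies, gas phase, geometries from B3LYP-D3(BJ)/def2-SVP throughout. The two molecules first bind to a complex that lies 3.8 kcal/mol below them at M06-2X/def2-TZVP; from the separated molecules the saddle point stands at 1.2 kcal/mol: the barriers here count from the complex, where the climb starts.

This step's barrier is 5.0 kcal/mol at M06-2X/def2-TZVP and 4.8 kcal/mol at ωB97M-V/def2-TZVP: it moves by -0.2 kcal/mol. Over 308 steps of the class, computed alike, that change has a median of -0.3 kcal/mol; its middle eight tenths run from -0.6 kcal/mol to +0.2 kcal/mol: this step lies inside that span. Between M06-2X/def2-TZVP and ωB97M-V/def2-TZVP the class's median move is small, -0.3 kcal/mol: on a next step of this class computed alike it is the allowance that counts: 0.5 kcal/mol around the barrier at M06-2X/def2-TZVP with the median added, as in eight of ten or more of these steps. For this step the sum is 4.7 kcal/mol and the barrier at ωB97M-V/def2-TZVP 4.8 kcal/mol: 0.1 kcal/mol apart, within the allowance; taken as it is, the barrier at M06-2X/def2-TZVP misses that at ωB97M-V/def2-TZVP by 0.2 kcal/mol; this step is itself among the 308 steps counted.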